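Bonds to account for in `Fc1cccc([C:4]2=[C:8](C(F)(F)F)[C@@H:1]3CC[C@H:3]2[C:5]3=[O:7])c1>>[O+:7]#[C-:5].Fc1cccc([C:4]2=[CH:3]CC[CH:1]=[C:8]2C(F)(F)F)c1`: C3-C5 and C1-C5 break, and no bond forms between atoms that were unbonded.

As drawn, from left to right, this step is a cheletropic loss of carbon monoxide from a cyclic ketone to a diene.

The reactant is a bridged bicyclic ketone. C5 is the carbonyl carbon, double-bonded to O7, and it forms a one-atom bridge between C1 and C3. C1 and C3 are also linked by a chain of two methylene carbons and by the alkene pair C8 and C4, with C1 bonded to C8 and C3 bonded to C4. These six carbons make up a six-membered ring, and C5 spans it. C1 and C3 each carry one hydrogen. C8 carries the trifluoromethyl group, and C4 carries a phenyl ring with fluorine in the meta position.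

Once C3-C5 and C1-C5 are broken, C5 leaves with O7 as carbon monoxide, drawn with a positive charge on O7 and a negative charge on C5. C5-O7 rises to a triple bond. In the other product, C3-C4 rises to a double bond, C8-C1 rises to a double bond, and C4-C8 drops to a single bond. Of the four diene carbons, C1 and C3 are the ends, and C4 and C8 are the inner pair, each still bearing its substituent.

Barriers are told in electronic energy, at B3LYP-D3(BJ)/def2-SVP; a solvent model enters by single points alone, on the geometries optimised in the gas phase; barriers are heights above the reactant at its lowest located minimum.

For this step the calculation gives a barrier of 35.4 kcal/mol in the gas phase and of 36.8 kcal/mol in a conductor-like polarizable continuum model of acetonitrile: the change of medium shifts the barrier by +1.4 kcal/mol.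

Looking at all 453 counted steps of this class, this change of medium moves the barrier by +1.9 kcal/mol in the median; +1.0 kcal/mol to +2.4 kcal/mol covers eight of ten steps; this step is one of the counted; it lies within that span.

For a further step that belongs to this class, the barrier in the gas phase plus 1.9 kcal/mol serves as the estimate of the one in the conductor-like model of acetonitrile; the margin that goes with the estimate is 0.9 kcal/mol, the span's greatest distance from the median; the margin tells how well the one medium's barrier can stand in for the other's, nothing on the continuum model's accuracy.

With this step's own numbers the rule reads 35.4 kcal/mol plus 1.9 kcal/mol, or 37.3 kcal/mol, beside 36.8 kcal/mol computed in the conductor-like model of acetonitrile, and that leaves 0.5 kcal/mol, inside the margin; with nothing added the gap would be 1.4 kcal/mol.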